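`[H]/N=[C:1](\[N:5]=[C:4](\N)O)[NH:3]N`

Student: How high is the barrier when the hydrazino nitrogen N3 moves from C1 to C4, and what does the transition state look like?

Tutor: Let me start with somebody who saw only the two drawings, `[H]/N=[C:1](\[N:5]=[C:4](\N)O)[NH:3]N` and `N=[C:1]=[N:5][C@:4](N)(O)[NH:3]N`, and had no number at hand. The forecaster pictured the step as a shift of a nitrogen substituent from one carbon to the next but one atom, across the bridging N5. It reasoned that N3, C1, N5 and C4 would have to pass through a tight cyclic arrangement. The forecaster thought that such a shift should be costly in itself, because the lone pair of N3 would have to reach C4 at a poor angle.

Then it turned to the two ends. The forecaster argued that C4 would give up its conjugation on becoming a saturated carbon, and that the cumulated unit at C1 should be poor in energy terms too. The product was therefore expected to lie above the reactant. From this the forecaster inferred that the transition state should sit toward the product side. The forming bond was expected to be already short there, and the breaking one was expected to be stretched a good way. For the barrier the forecaster reasoned that the cost of the shift would come on top of the cost of the climb to the product.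

Now read the drawings yourself before we take the calculation. N3 carries one hydrogen and the terminal amino group on both sides of the arrow. N3-C1 breaks. N3-C4 forms. In the product C4 bears the amino group, the hydroxyl group, N3 and N5. At the saddle point the reacting atoms form a ring of four atoms.

Geometry comes next. In the optimised reactant we find N3-C1 at 1.43 Å at the reactant end of the path. The forming bond is the one to ask about at the saddle point, where the calculation has N3-C4 at 1.56 Å at the transition state, against N3-C4 at 1.47 Å at the product end of the path. On that distance, the blind forecast of 1.72 Å for N3-C4 at the transition state is 0.16 Å longer than the calculated value. For the bond that is given up the optimised structure shows N3-C1 at 1.85 Å. The forecast of 2.05 Å for N3-C1 is 0.20 Å longer than the calculated value.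

Lengths tell only part of how a bond stands, and bond orders tell the rest. A word on definitions: charges are IAO charges and bond orders are Wiberg bond orders in the IAO basis, at B3LYP-D3(BJ)/def2-SVP. By this measure N3-C4 has made 83% of its change in bond order at the transition state, and N3-C1 has made 57% of its change in bond order. For the pair, the two forming and breaking bonds have made 70% of their change in bond order on average. As to where the saddle point lies on the path, the blind forecast that the transition state would be late holds: the saddle point is late.

The course of the path is a further question. In the calculation the path runs in two stages through a single transition state, with no minimum between them.

What remains is energy, and it needs its convention: what follows is electronic energy at ωB97M-V/def2-TZVP on geometries from B3LYP-D3(BJ)/def2-SVP in the gas phase wherever nothing else is named, with each barrier counted from the minimum at the reactant end of the path. The two ends of the path are separated by a reaction energy in electronic energy between the minima at the two ends of the path at ωB97M-V/def2-TZVP//B3LYP-D3(BJ)/def2-SVP in the gas phase that comes to 20.9 kcal/mol. The climb to the four-membered saddle point comes out as a barrier of 43.8 kcal/mol in electronic energy above the minimum at the reactant end of the path at ωB97M-V/def2-TZVP//B3LYP-D3(BJ)/def2-SVP in the gas phase. Regarding this height, the blind forecast of 43.0 kcal/mol for the barrier in electronic energy above the minimum at the reactant end of the path at ωB97M-V/def2-TZVP//B3LYP-D3(BJ)/def2-SVP in the gas phase lies 0.8 kcal/mol under the calculated value and counts as a hit.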